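The forecaster could see the structures and the bonds that change. It could see no number from the calculation. I start where it started, with the step as drawn: `CC[N:9]=[N+:3]=[N-:1].FC(F)(F)C[C:8]#[CH:2]>>CC[n:9]1[n:3][n:1][cH:2][c:8]1CC(F)(F)F`.

The step drawn here, read from left to right, is a 1,3-dipolar cycloaddition of an azide to an alkyne.

Partner A is `CC[N:9]=[N+:3]=[N-:1]`, which bears N1, N3 and N9, and partner B is `[CH:2]#[C:8]CC(F)(F)F`, which bears C2 and C8.

I read the drawing. N9 carries the ethyl group. C8 carries the trifluoroethyl group. C2 is the terminal alkyne carbon and keeps its hydrogen. Two bonds form: N9-C8 and N1-C2. The product is a five-membered ring. The two groups sit on neighbouring ring atoms, N9 and C8.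

First, the barrier. The forecaster reasoned that both partners were only weakly activated. It thought the ethyl group a plain alkyl donor. It thought the trifluoroethyl group insulated from the triple bond by its methylene. It reasoned that the electronic reorganisation of two closed-shell pi systems would be the main cost. It expected the barrier above the complex of the two partners to reflect that cost.

Next, the lengths. The forecaster thought C2 the more nucleophilic end of the alkyne. It reasoned that C2 would be the natural partner of the anionic azide end N1. It expected N1-C2 to be the more advanced of the two forming bonds. It argued that N9 and C8 each carried a group, and that this should delay N9-C8. N9-C8 should therefore be the longer forming bond at the transition state.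

Then the look of the saddle point. The forecaster judged that the ring closure should release a great deal of energy. It expected both forming bonds to stay long at the transition state. It concluded that the transition state would be early.

Now I turn to the calculation. It locates a saddle point with a single imaginary frequency of 429i cm-1. The path runs in one stage.

I take the height next. Energies are given in free energy (low modes after Grimme, 1 M) at ωB97M-V/def2-TZVP//B3LYP-D3(BJ)/def2-SVP in the gas phase and a barrier is counted from the complex of the two partners, unless something else is named. On the geometries optimised at B3LYP-D3(BJ)/def2-SVP, the saddle point's and those of the minima on both sides, the barrier in free energy (low modes after Grimme, 1 M) above the complex of the two partners in the gas phase comes to 20.3 kcal/mol at B3LYP-D3(BJ)/def2-SVP, 22.6 kcal/mol at B3LYP-D3(BJ)/def2-TZVP, 23.4 kcal/mol at M06-2X/6-31G(d), 26.5 kcal/mol at M06-2X/def2-TZVP and 24.4 kcal/mol at ωB97M-V/def2-TZVP. The blind forecast of 26.0 kcal/mol for the barrier in free energy (low modes after Grimme, 1 M) above the complex of the two partners at ωB97M-V/def2-TZVP//B3LYP-D3(BJ)/def2-SVP in the gas phase proved 1.6 kcal/mol too high, which counts as a hit.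

Now the distortion of each partner. The electronic distortion energy of partner B at B3LYP-D3(BJ)/def2-SVP in the gas phase, 8.1 kcal/mol, is smaller than that of partner A, 18.4 kcal/mol. The contact of the two comes with an electronic interaction energy of -13.1 kcal/mol between the two distorted partners at the transition state at B3LYP-D3(BJ)/def2-SVP in the gas phase. Across the whole step the calculation has a -64.4 kcal/mol reaction energy in free energy (low modes after Grimme, 1 M) between the minima at the two ends of the path at ωB97M-V/def2-TZVP//B3LYP-D3(BJ)/def2-SVP in the gas phase.

On to the geometry, bond by bond. I take N9-C8. The finished ring has N9-C8 at 1.36 Å at the product end of the path, and the saddle point has N9-C8 at 2.20 Å at the transition state. The forecast of 2.30 Å for N9-C8 proved 0.10 Å too long, which counts as a hit.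

Then N1-C2. The finished ring has N1-C2 at 1.36 Å at the product end of the path, and the saddle point has N1-C2 at 2.16 Å at the transition state. The forecast of 2.15 Å for N1-C2 proved 0.01 Å too short, which counts as a hit. Side by side, N1-C2 at the transition state, 2.16 Å, is shorter than N9-C8, 2.20 Å.

Lengths alone leave the look of the saddle point open. I need bond orders. By bond order is meant the Wiberg bond order in the IAO basis, by charge the IAO charge, at B3LYP-D3(BJ)/def2-SVP. The forming bonds stand at an N9-C8 bond order of 0.27 at the transition state and an N1-C2 bond order of 0.31. Inside the azide and the alkyne, the saddle point has an N3-N1 bond order of 2.12 and a C8-C2 bond order of 2.54.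

How evenly do the two forming bonds move? At the transition state, N1-C2 and N9-C8 are about equally far along, with a synchronicity of 0.97 at the transition state. One more look, at the motion itself. Of the stretching of the two forming bonds in the imaginary mode, N1-C2 makes up 63%.

How much of the change is done? N9-C8 stands at 21% of its change in bond order at the transition state, and N1-C2 stands at 23% of its change in bond order. The two forming bonds have made 22% of their change in bond order on average. The blind forecast that the transition state would be early holds: this is an early transition state.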